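Which groups sit at the reacting atoms of `C[c:11]1[n:2][n:7][cH:5][n:1][n:10]1.C[C:9]#[C:8]CO>>C[C@:11]12[N:2]=[N:7][C@H:5]([N:1]=[N:10]1)[C:8](CO)=[C:9]2C`? In the ring on the left, C11 carries a methyl group and C5 carries a hydrogen. In the alkyne, C9 carries a methyl group and C8 a hydroxymethyl group.

As drawn, from left to right, this step is a Diels-Alder reaction of an azine with an alkyne.

What is each molecule? The azine is a six-membered aromatic ring of four nitrogens and two carbons, its nitrogens adjacent in two pairs. The alkyne is a chain of four carbons with a hydroxyl group at one end. The product is a single bicyclic molecule: C11 and C5 are its two bridgeheads, joined by three bridges of two atoms each, namely N2 and N7, N10 and N1, and C9 and C8.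

Which bonds are new, and which are gone? Two bonds form, C11-C9 and C5-C8. As drawn, no pair of atoms loses its bond.

What becomes of the bonds already there? C9-C8 drops from a triple to a double bond. C11-N2, C11-N10, N7-C5 and N1-C5 each drop to a single bond, and N2-N7 and N10-N1 each rise to a double bond.

By reaction energy is meant the difference between the separate, relaxed molecules of the two sides; both levels are run on one set of geometries, from B3LYP-D3(BJ)/def2-SVP; electronic energies in the gas phase are used throughout. This step's reaction energy is -39.7 kcal/mol at B3LYP-D3(BJ)/def2-SVP and -33.9 kcal/mol at B3LYP-D3(BJ)/def2-TZVP; the shift is +5.8 kcal/mol. In this class, with 182 steps counted, the median shift is +5.2 kcal/mol and eight of ten fall between +4.1 kcal/mol and +6.1 kcal/mol; this step is among those counted and lies inside that span. For a further step of this class, add 5.2 kcal/mol to its reaction energy at B3LYP-D3(BJ)/def2-SVP to estimate the one at B3LYP-D3(BJ)/def2-TZVP, allowing 1.1 kcal/mol, that span's farthest reach from its median; it is the shift's spread that the margin measures: how near either level comes to the true value is another matter. Applied to this step, the rule turns -39.7 kcal/mol into -34.5 kcal/mol (plus 5.2 kcal/mol); the calculation at B3LYP-D3(BJ)/def2-TZVP has -33.9 kcal/mol, 0.6 kcal/mol away, inside the margin; without the median shift the two values lie 5.8 kcal/mol apart.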